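`N[CH2:7][N:3](O)[CH:2](N)[NH2:8]`

C7-N8 has to be made, and C7-N3 and C2-N8 have to be broken, in this reaction: `N[CH2:7][N:3](O)[CH:2](N)[NH2:8]>>N/[CH:2]=[N:3]/O.N[CH2:7][NH2:8]`. In this step, as in every member of its class, a carbon-nitrogen bond forms, two carbon-nitrogen bonds break and a carbon-nitrogen single bond becomes a double bond; the members are steps that start from one molecule, all from a public data set and recomputed here. Of a structure only the changing bonds, and which of them have an atom in common, decide on membership; 10 non-hydrogen atoms is the largest member's size.

The starting material is a single open chain with N3 at its centre. N3 has three neighbours: the oxygen of a hydroxyl group, the methylene carbon C7 and the carbon C2, which carries one hydrogen. C7 bears an amino group beyond its bond to N3. C2 has three nitrogen neighbours: N3, N8 and the nitrogen of a further amino group. C7 and C2 are both bonded to N3, and N8 is bonded to C2: C7 and N8 stand at the two ends of a chain of three bonds. At the saddle point the reacting atoms C7, N3, C2 and N8 form a ring of four atoms. The step splits the one molecule into two. C2-N3 rises to a double bond, and that new double bond stands in one product, where C2 now bears a single amino group and N3 its hydroxyl group. The other product holds the new bond C7-N8: its methylene carbon C7 now bears two amino groups, the one it started with and the N8 group.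

The two barriers told here count from the minimum at the reactant end of the path; in this class one molecule passes through the saddle point; all at B3LYP-D3(BJ)/def2-SVP in the gas phase, the geometries and harmonic frequencies too. No vibration is ever at rest; what all of them keep at absolute zero is the zero-point energy, and its change enters the barrier. The electronic barrier of this step, 65.0 kcal/mol, becomes 60.9 kcal/mol with zero-point energy: the correction amounts to -4.1 kcal/mol. 156 steps of the class are counted: their median correction is -2.5 kcal/mol, and four of five run from -3.6 kcal/mol to -1.6 kcal/mol; this step's correction lies under that range. On a further step of the class take 2.5 kcal/mol off the electronic barrier and keep a margin of 1.1 kcal/mol: that held in at least four of five counted steps. Tried on this step: 65.0 kcal/mol with 2.5 kcal/mol taken off comes to 62.5 kcal/mol; the calculation gives 60.9 kcal/mol: 1.6 kcal/mol off, outside the margin.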